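Each partner carries a trifluoromethyl group on a reacting atom: in the nitrile sulfide `FC(F)(F)[C:7]#[N+:8][S-:6]` it sits on C7, and in the imine `FC(F)(F)[N:9]=[CH2:5]` it sits on N9. As drawn, the reaction is `FC(F)(F)[C:7]#[N+:8][S-:6].FC(F)(F)[N:9]=[CH2:5]>>FC(F)(F)[C:7]1=[N:8][S:6][CH2:5][N:9]1C(F)(F)F`. As drawn, from left to right, this step is a 1,3-dipolar cycloaddition of a nitrile sulfide to an imine.

In the nitrile sulfide, C7 is the carbon of a carbon-nitrogen triple bond to N8. N8 bears a formal positive charge, and the terminal atom S6 bears a formal negative charge and carries no substituent. In the imine, N9 is double-bonded to C5, a methylene end with two hydrogens and no other group. Of the four reacting atoms, C7 and N9 are therefore the two that bear a trifluoromethyl group, and S6 and C5 are the two that bear no group other than hydrogen. On the product side stands one molecule, `FC(F)(F)[C:7]1=[N:8][S:6][CH2:5][N:9]1C(F)(F)F`, built on a five-membered ring of one sulfur, two nitrogen and two carbon atoms. Two bonds form: C7-N9 joins the carbon of the nitrile sulfide to the imine nitrogen, and S6-C5 joins the sulfur to the methylene carbon. No bond between two atoms is lost outright. C7-N8 drops to a double bond, and N9-C5 drops to a single bond. The formal charges on N8 and S6 are gone from the product. In this class two molecules become one; the two reaction energies told here are taken between the separate, relaxed molecules of the two sides, as the product side's energy less the reactant side's; energies, geometries and harmonic frequencies alike come from B3LYP-D3(BJ)/def2-SVP, gas phase; each species counts as an ideal gas at 1 atm, 298.15 K. This step has an electronic reaction energy of -46.0 kcal/mol; in free energy it stands at -28.2 kcal/mol: a correction of +17.8 kcal/mol. Two molecules end as one, so free motion has turned into vibration: the entropy term alone comes to +15.4 kcal/mol; the remaining +2.4 kcal/mol of the correction comes from zero-point energy and thermal enthalpy. Taking every class together, over 22,021 computed steps in which two molecules become one, none larger than 28 non-hydrogen atoms, around a median of +18.1 kcal/mol, four in five of the corrections lie from +16.1 kcal/mol to +19.7 kcal/mol; for a step whose class is not counted, that gives: electronic reaction energy plus 18.1 kcal/mol, margin 2.0 kcal/mol. That margin comes from the classes counted, most of them cycloadditions, and does not hold for every class: many steps that join two molecules add only about 15 kcal/mol. Within the class, over 69 counted steps, the correction has its median at +17.5 kcal/mol; +15.9 kcal/mol to +18.8 kcal/mol holds four of five; this step lies inside that range. For a further step of the class: add 17.5 kcal/mol to its electronic reaction energy to obtain the one in free energy; margin 1.6 kcal/mol, as far as that range reaches from the median; a margin here is on the correction alone, not on the reaction energy's own accuracy. For this step the coarser estimate is -27.9 kcal/mol, the computed value -28.2 kcal/mol: 0.3 kcal/mol away, inside the coarser rule's margin of 2.0 kcal/mol. Worked with the class's median, -46.0 kcal/mol plus 17.5 kcal/mol comes to -28.5 kcal/mol, 0.3 kcal/mol from the computed -28.2 kcal/mol, inside the class's margin of 1.6 kcal/mol; of the two rules neither lands nearer.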